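For the reaction `Clc1ccc(-c2cccc[n:6]2)cc1.[CH2:7]1[O:1][O:5]1>>Clc1ccc(-c2cccc[n+:6]2[O-:1])cc1.[CH2:7]=[O:5]`, which bonds change between which atoms, what does the barrier come to in two kinds of calculation, and where does this step stand in its class? As drawn, from left to right, this step is an oxidation of a pyridine at nitrogen to its N-oxide by a dioxirane.

Next to the reacting nitrogen N6 of `Clc1ccc(-c2cccc[n:6]2)cc1` stands a ring carbon that bears a chlorophenyl group; the other neighbour of N6 in the six-membered ring is a carbon with one hydrogen. N6 is bonded to these two ring carbons alone and is drawn uncharged. The phenyl ring carries its chlorine at the position para to the bond that joins the two rings. The other molecule, `[CH2:7]1[O:1][O:5]1`, is a three-membered ring of C7, O1 and O5. C7 is a methylene carbon bonded to both oxygens, and it bears two hydrogens and nothing else. O1 and O5 are bonded to each other, and each has C7 and the other oxygen as its sole neighbours.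

O1 is the atom that passes from one molecule to the other: N6-O1 forms, while O1-O5 and O1-C7 break. New in `[O-:1][n+:6]1ccccc1-c1ccc(Cl)cc1` is the N6-O1 bond: N6 now has three neighbours and a formal positive charge, and O1, bonded to N6 alone, a formal negative charge. The remainder of the three-membered ring departs as formaldehyde, `[CH2:7]=[O:5]`, in which O5-C7 rises to a double bond.

On geometries from B3LYP-D3(BJ)/def2-SVP throughout: electronic energies in the gas phase, with barriers from the separated molecules. From M06-2X/def2-TZVP to ωB97M-V/def2-TZVP this step's barrier goes from 23.8 kcal/mol to 20.3 kcal/mol: by -3.5 kcal/mol. Computed alike, 33 steps of its class show a median move of -3.4 kcal/mol; between -3.6 kcal/mol and -3.2 kcal/mol fall eight of ten moves: this step lies inside that span. Take the barrier at M06-2X/def2-TZVP of a next step computed alike and add the median of its class; the barrier at ωB97M-V/def2-TZVP should lie within 0.2 kcal/mol of that: of the steps counted, eight of ten or more bear that out. By themselves this step's two barriers differ by 3.5 kcal/mol; counting the median in, the sum is 20.4 kcal/mol, the distance 0.1 kcal/mol: within the allowance. The 33 steps counted include this step.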